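`COC[N:9]=[N+:6]=[N-:8].CS(=O)(=O)[C:5](C)=[CH2:3]`

The bonds to check are these: N9-C3 forms, N8-C5 forms, C3-C5 drops to a single bond, and N9-N6 drops to a single bond. Take none of that on trust; read it label by label in the reaction as drawn: `COC[N:9]=[N+:6]=[N-:8].CS(=O)(=O)[C:5](C)=[CH2:3]>>COC[N:9]1[N:6]=[N:8][C@@:5](C)(S(C)(=O)=O)[CH2:3]1`.

On the left, `COC[N:9]=[N+:6]=[N-:8]` carries a methoxymethyl group on N9, and its chain runs from N9 through N6 to N8, with a positive formal charge on N6 and a negative formal charge on N8. Its partner `[CH2:3]=[C:5](C)S(C)(=O)=O` has a methylene end at C3, double-bonded to C5, and C5 bears a methyl group and a methylsulfonyl group. Now check the other side. In `COC[N:9]1[CH2:3][C@:5](C)(S(C)(=O)=O)[N:8]=[N:6]1` a five-membered ring has closed. Its atoms, in order, are N9, N6, N8, C5 and C3, so N9 is now bonded to C3 and N8 to C5, and C5 has become a stereocentre. As drawn, from left to right, this step is a 1,3-dipolar cycloaddition of an azide to an alkene.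

Any height needs a convention, and any bond order a definition. Unless the sentence names something else, read every energy as electronic energy at B3LYP-D3(BJ)/def2-SVP in the gas phase and every barrier as measured from the complex of the two partners. By bond order is meant the Wiberg bond order in the IAO basis, by charge the IAO charge.

Take N9 and C3, then N8 and C5, at a point on the way up: how far apart do they stand? 26% into the stretch of the path in which the bonds change, the electronic energy at B3LYP-D3(BJ)/def2-SVP in the gas phase stands at 14.9 kcal/mol above the complex of the two partners; N9-C3 is 2.29 Å long (bond order 0.17), N8-C5 is 2.44 Å long (0.13).

The saddle point is the next thing to pin down. Where does the transition state lie? The transition state is reached at 45% of the stretch of the path in which the bonds change. And how far apart are N9 and C3, and N8 and C5, at that place? 45% into the stretch of the path in which the bonds change, the electronic energy at B3LYP-D3(BJ)/def2-SVP in the gas phase stands at 17.8 kcal/mol above the complex of the two partners; N9-C3 is 2.10 Å long (bond order 0.36), N8-C5 is 2.23 Å long (0.31).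

How high is the barrier, and what does a second level of theory make of it? The calculation gives a barrier of 17.8 kcal/mol at B3LYP-D3(BJ)/def2-SVP in the gas phase, in electronic energy, above the complex of the two partners. Beside it stands a barrier of 22.2 kcal/mol at ωB97M-V/def2-TZVP//B3LYP-D3(BJ)/def2-SVP in the gas phase, in electronic energy, above the complex of the two partners.

How far have the forming bonds moved in bond order by that point? The two forming bonds have made 34% of their change in bond order at the transition state, on average: by that measure (under 40% early, over 60% late) it is early; where it lies on the way, in per cent of the stretch, is another measure. Along the path the bonds change in one stage.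

One more check on N9-C3 and N8-C5: what are their lengths and bond orders on the far side of the saddle point, with the energy beneath the complex? 97% into the stretch of the path in which the bonds change, the electronic energy at B3LYP-D3(BJ)/def2-SVP in the gas phase stands at 14.9 kcal/mol below the complex of the two partners; N9-C3 is 1.54 Å long (bond order 0.93), N8-C5 is 1.62 Å long (0.90). The point at 97% of that stretch is not the path's end: its energy stands 8.8 kcal/mol above the minimum at the product end of the path. The step carries a reaction energy of -23.7 kcal/mol at B3LYP-D3(BJ)/def2-SVP in the gas phase, in electronic energy, between the minima at the two ends of the path.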